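`CC(=O)[C:1]#[N+:3][O-:7].C1C[C:2](=[O:9])C1`

An acetyl group sits on C1, the carbon end of the nitrile oxide `CC(=O)[C:1]#[N+:3][O-:7]`, and C1 is triply bonded to N3; N3 carries the formal positive charge and the terminal O7 the formal negative charge. In the second molecule, cyclobutanone `C1C[C:2](=[O:9])C1`, the carbonyl carbon C2 is a member of a four-membered ring, flanked there by two methylene groups, and O9 is doubly bonded to it. The product as drawn is `CC(=O)[C:1]1=[N:3][O:7][C:2]2(CCC2)[O:9]1`. The step drawn here, read from left to right, is a 1,3-dipolar cycloaddition of a nitrile oxide to a carbonyl group. Two bonds form, and each joins one molecule to the other: C1-O9 forms between the carbon end of the nitrile oxide and the carbonyl oxygen, and O7-C2 forms between its oxygen end and the carbonyl carbon. O9-C2 drops to a single bond. C1-N3 is drawn triple on the left and double on the right. The formal charges on N3 and O7 are gone from the product as drawn. A new ring contains C1, N3, O7, C2 and O9. In it, C1 bears the acetyl group, and C2 bears both O7 and O9 as a spiro centre shared with the four-membered ring. One level throughout, B3LYP-D3(BJ)/def2-SVP, geometries and harmonic frequencies included; 298.15 K, ideal gases at 1 atm each; in this class two molecules meet at the saddle point; each barrier is taken from the separated molecules. A free energy of activation holds more than the electronic barrier: the changes in zero-point energy and thermal enthalpy, and the entropy change times minus the temperature. This step's barrier is 9.8 kcal/mol in electronic energy and 24.4 kcal/mol in free energy: a correction of +14.6 kcal/mol. By itself the entropy term is +14.2 kcal/mol: two molecules that moved freely are one unit at the saddle point, and that motion is now vibration. Over 69 counted steps of the class: a median correction of +13.7 kcal/mol, +12.7 kcal/mol to +14.7 kcal/mol for four in five; this step's correction lies inside that range. With only the electronic barrier of a further step in hand: add 13.7 kcal/mol, keep 1.0 kcal/mol as margin; at least four of five counted steps lay inside. This step's own sum, 23.5 kcal/mol, misses the computed 24.4 kcal/mol by 0.9 kcal/mol: inside the margin.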